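Exam question: in the step `CC(C)[N:7]=[N+:5]=[N-:1].Clc1cccc([C:4]#[N:9])c1>>CC(C)[n:7]1[n:5][n:1][n:9][c:4]1-c1cccc(Cl)c1`, which bonds change, where does the transition state lie, and what does the step cost?

The ring in which the bonds change has five atoms: N7, N5, N1, N9 and C4. Partner A is `CC(C)[N:7]=[N+:5]=[N-:1]`, which bears N1, N5 and N7, and partner B is `[N:9]#[C:4]c1cccc(Cl)c1`, which bears C4 and N9. The step drawn here, read from left to right, is a 1,3-dipolar cycloaddition of an organic azide to a cyano group. The isopropyl group stands on N7 and the chlorophenyl ring on C4, with the chlorine meta to the cyano group, so both substituents sit on the two ends of one new bond, N7-C4. The other new bond, N1-N9, joins two atoms that carry no substituent. Two bonds form and none breaks: N7-N5, N5-N1 and C4-N9 all remain as bonds of the drawn ring.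

How long are the two new bonds at the saddle point? The optimised structure has lengths of 1.92 Å for N7-C4 and 2.12 Å for N1-N9 at the transition state. The path ends with N7-C4 at 1.36 Å at the product end of the path and N1-N9 at 1.34 Å.

Bond orders are Wiberg bond orders in the IAO basis, at B3LYP-D3(BJ)/def2-SVP. How far has each new bond come, and what remains of the bonds of the two partners? The new ring bonds show a bond order of 0.41 for N7-C4 at the transition state and a bond order of 0.35 for N1-N9. The azide chain and the cyano group show a bond order of 1.38 for N7-N5, a bond order of 2.15 for N5-N1 and a bond order of 2.43 for C4-N9. Over the whole step, the two forming bonds have made 30% of their change in bond order on average, and this is an early transition state. As for the course of the path, the path runs in one stage.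

What does it take to reach this point? Energies are given in free energy (low modes after Grimme, 1 M) at ωB97M-V/def2-TZVP//B3LYP-D3(BJ)/def2-SVP in the gas phase and a barrier is counted from the complex of the two partners, unless something else is named. The calculation gives a barrier of 31.6 kcal/mol at ωB97M-V/def2-TZVP//B3LYP-D3(BJ)/def2-SVP in the gas phase, in free energy (low modes after Grimme, 1 M), above the complex of the two partners.

What does it cost to bend each partner into its shape at the saddle point? The electronic distortion energy of partner B at B3LYP-D3(BJ)/def2-SVP in the gas phase, 11.8 kcal/mol, is smaller than that of partner A, 23.3 kcal/mol. Between the bent partners there is an electronic interaction energy of -15.7 kcal/mol between the two distorted partners at the transition state at B3LYP-D3(BJ)/def2-SVP in the gas phase.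

Which pair of frontier orbitals faces the narrower gap? The gap from the HOMO of partner B to the LUMO of partner A at B3LYP-D3(BJ)/def2-SVP, 6.7 eV, is larger than the gap from the HOMO of partner A to the LUMO of partner B at B3LYP-D3(BJ)/def2-SVP, 5.0 eV.

Where does the step end? The path closes with a -22.7 kcal/mol reaction energy at ωB97M-V/def2-TZVP//B3LYP-D3(BJ)/def2-SVP in the gas phase, in free energy (low modes after Grimme, 1 M), between the minima at the two ends of the path.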